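Question: in the step `Cl[C:6]([CH:1]=[C:7]=[O:9])=[O:5].O=[N+]([O-])c1cccc([CH:4]=[O:2])c1>>O=[N+]([O-])c1cccc([C@H:4]2[O:5][C:6](Cl)=[CH:1][C:7](=[O:9])[O:2]2)c1`, which bonds have to be made and broken, what is its barrier in two calculations on the same geometries, and what margin belongs to a next step of its class?

As drawn, from left to right, this step is a [4+2] cycloaddition of an alpha-oxoketene with a carbonyl compound to a 1,3-dioxin-4-one.

Two bonds have to be made, O5-C4 and C7-O2, and no bond breaks outright, since every atom of both molecules ends up in the one product. Four further bonds change their drawn order: O5-C6 drops to a single bond, C1-C7 drops to a single bond, C4-O2 drops to a single bond, and C6-C1 rises to a double bond.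

The alpha-oxoketene `Cl[C:6]([CH:1]=[C:7]=[O:9])=[O:5]` supplies a chain of four reacting atoms, O5, C6, C1 and C7. C6 carries the chlorine and is double-bonded to O5, an acid chloride carbon. C1 carries one hydrogen and is double-bonded to C7, and C7 is double-bonded to O9 as well, the ketene unit.

The carbonyl compound `O=[N+]([O-])c1cccc([CH:4]=[O:2])c1` is an aromatic aldehyde and supplies two reacting atoms. C4 carries one hydrogen and the benzene ring, and is double-bonded to O2. The nitro group stands meta to C4 on that ring and takes part in none of the bond changes.

The product `O=[N+]([O-])c1cccc([C@H:4]2[O:5][C:6](Cl)=[CH:1][C:7](=[O:9])[O:2]2)c1` has one new six-membered ring, made of C4, O5, C6, C1, C7 and O2. C4 now bears two ring oxygens beside its hydrogen and the aryl ring, and it is drawn as a stereocentre. C6 bears the chlorine on a ring double bond to C1, and C7 is a ring carbonyl carbon with O9 outside the ring.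

The geometries come from B3LYP-D3(BJ)/def2-SVP; the barriers, electronic energies in the gas phase, count from the complex of the two partners. The two molecules first bind to a complex that lies 8.1 kcal/mol below them at B3LYP-D3(BJ)/def2-SVP; from the separated molecules the saddle point stands at 1.0 kcal/mol: the barriers here count from the complex, where the climb starts. The depth of the complex is no sharp number here: in a double-zeta basis close partners borrow each other's basis functions, and that lowers both the complex and the transition state by a few kcal/mol against the separated molecules. The barrier of this step: 9.1 kcal/mol at B3LYP-D3(BJ)/def2-SVP; 10.0 kcal/mol at B3LYP-D3(BJ)/def2-TZVP; the move, +0.9 kcal/mol. For that change the class's median is +1.7 kcal/mol over 248 steps computed alike; eight of ten lie between +0.8 kcal/mol and +2.4 kcal/mol; this step lies inside that span. Add the class's median to a barrier at B3LYP-D3(BJ)/def2-SVP: in eight of ten or more of these steps the sum lay within 0.9 kcal/mol of the barrier at B3LYP-D3(BJ)/def2-TZVP; on a next step of the class allow for as much. On this step itself 9.1 kcal/mol with the median added gives 10.8 kcal/mol, 0.8 kcal/mol from the 10.0 kcal/mol at B3LYP-D3(BJ)/def2-TZVP: within that allowance; taken as it is, the barrier at B3LYP-D3(BJ)/def2-SVP misses that at B3LYP-D3(BJ)/def2-TZVP by 0.9 kcal/mol; this step is one of the 248 steps counted.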